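`CC(C)(C)[C:8]#[N+:7][N-:6]C.O=C[CH:3]=[CH2:9]`

Notes to self on this step. Five atoms make up the ring in which the bonds change: C8, N7 and N6 come from one partner, C3 and C9 from the other. The reaction as drawn: `CC(C)(C)[C:8]#[N+:7][N-:6]C.O=C[CH:3]=[CH2:9]>>CC(C)(C)[C:8]1=[N:7][N:6](C)[C@H:3](C=O)[CH2:9]1`. As drawn, from left to right, this step is a 1,3-dipolar cycloaddition of a nitrile imine to an alkene.

On the left, `C[N-:6][N+:7]#[C:8]C(C)(C)C` has a tert-butyl group on C8 and a methyl group on N6. C8 and N7 are joined by a triple bond, N7 carries a formal plus charge and N6 a formal minus charge, and N7 sits between C8 and N6. Its partner `[CH2:9]=[CH:3]C=O` is a three-carbon chain with a carbonyl group on C3 and the double bond C9-C3 running out to the methylene end, C9. On the right, `C[N:6]1[N:7]=[C:8](C(C)(C)C)[CH2:9][C@H:3]1C=O` is a five-membered ring of C8, N7, N6, C3 and C9, with no formal charges. The tert-butyl group stays on C8, the methyl group on N6 and the carbonyl group on C3. Reading across, two bonds form, C8-C9 and N6-C3. C9-C3 drops to a single bond. C8-N7 is drawn triple on the left and double on the right. At the transition state the carbonyl group on C3 is s-trans, with its oxygen on the side of its bond to C3 away from the double bond C9-C3.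

Two conventions for the rest of these notes. For the energies, unless something else is named, an energy here is an electronic energy at B3LYP-D3(BJ)/def2-SVP in the gas phase and a barrier is counted from the complex of the two partners. For the bonds, the bond orders are of Wiberg's kind, in the IAO basis and the charges are IAO charges.

On the path, watch the distances C8-C9 and N6-C3: once 2% of the stretch of the path in which the bonds change lies behind, the electronic energy at B3LYP-D3(BJ)/def2-SVP in the gas phase has come to 1.0 kcal/mol above the complex of the two partners; C8-C9 measures 2.60 Å (bond order 0.12), N6-C3 measures 2.77 Å (0.07).

How high is the barrier? The climb comes out as a barrier of 2.0 kcal/mol in electronic energy above the complex of the two partners at B3LYP-D3(BJ)/def2-SVP in the gas phase. Right beside it stands a barrier of 4.1 kcal/mol in electronic energy above the complex of the two partners at ωB97M-V/def2-TZVP//B3LYP-D3(BJ)/def2-SVP in the gas phase.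

Where on the path does the transition state lie? The transition state lies at 24% of the stretch of the path in which the bonds change. Is that transition state early or late? Early or late is judged here by the bond orders: on average the two forming bonds have come 17% of their way at the transition state (early under 40%, late over 60%), which makes it early; the place on the way, in per cent of the stretch, is a second measure.

Do C8-C9 and N6-C3 change together or one after the other? Along the path N6-C3 lags behind C8-C9. C8-C9 is half changed at 42% of the stretch of the path in which the bonds change, and N6-C3 is half changed at 64% of that stretch. The path runs in one stage.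

Back to C8-C9 and N6-C3: once 73% of the stretch of the path in which the bonds change lies behind, the electronic energy at B3LYP-D3(BJ)/def2-SVP in the gas phase has come to 22.9 kcal/mol below the complex of the two partners; C8-C9 measures 1.62 Å (bond order 0.91), N6-C3 measures 2.06 Å (0.59). The path goes on beyond the point at 73% of that stretch: the energy there is still 30.3 kcal/mol above the minimum at the product end of the path. The step has a -53.2 kcal/mol reaction energy in electronic energy between the minima at the two ends of the path at B3LYP-D3(BJ)/def2-SVP in the gas phase.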